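`C[C:9](=O)[C@@:5]1(C)[CH:8]=[CH:1][C:4](C=O)=[CH:6]1`

A: Start with the reactant. C5 is a ring carbon that carries a methyl group and an acetyl group, whose carbonyl carbon is C9. Its neighbour C6 carries one hydrogen, and beside C6 stands C4 with the formyl group.

B: And the whole step?

A: Here it is: `C[C:9](=O)[C@@:5]1(C)[CH:8]=[CH:1][C:4](C=O)=[CH:6]1>>C[C:9](=O)[C@H:6]1[C:5](C)=[CH:8][CH:1]=[C:4]1C=O`. C9-C6 forms and C9-C5 breaks. C5-C8 rises to a double bond, and C4-C1 rises to a double bond. C6-C4 drops to a single bond, and C1-C8 drops to a single bond.

B: What kind of step is that?

A: As drawn, from left to right, this step is a [1,5]-sigmatropic shift of an acyl group around a cyclopentadiene ring.

B: What should one expect from these structures alone?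

A: The forecaster reasoned that the carbonyl of the acetyl group would accept electron density from the diene while the group bridged C5 and C6. The forecaster argued that this would lower the cost of the bridged geometry. It guessed the barrier from that reasoning.

B: And the position of the transition state?

A: The forecaster judged that the product would be more stable than the reactant, since C5 would lose its quaternary character. It reasoned that the transition state would therefore be early.

B: The two bonds at C9?

A: The forecaster pictured a single transition state, with C9-C5 breaking and C9-C6 forming at the same time. It concluded that no intermediate would lie on the way, and that the path would run in one stage.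

B: Then let us walk the path with C9 in view.

A: Unless something else is named, an energy here is an electronic energy at B3LYP-D3(BJ)/def2-SVP in the gas phase, and a barrier is counted from the minimum at the reactant end of the path. By bond order is meant the Wiberg bond order in the IAO basis. Look at C9-C6 and C9-C5: 25% into the stretch of the path in which the bonds change, the electronic energy at B3LYP-D3(BJ)/def2-SVP in the gas phase stands at 6.8 kcal/mol above the minimum at the reactant end of the path; C9-C6 is 2.23 Å long (bond order 0.09), C9-C5 is 1.62 Å long (0.81).

B: Where does the transition state lie?

A: The transition state lies at 57% of the stretch of the path in which the bonds change. The blind forecast that the transition state would be early does not hold: the two forming and breaking bonds have made 46% of their change in bond order at the transition state, on average: by that measure (under 40% early, over 60% late) it is central; where it lies on the way, in per cent of the stretch, is another measure.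

B: Do C9-C5 and C9-C6 change together, or one after the other?

A: The blind forecast that the two bonds would change together along the path is left without a verdict here.

B: How many stages does the path have?

A: The forecast that the path would run in one stage holds: along the path the bonds change in one stage.

B: How high is the climb?

A: The climb comes out as a barrier in electronic energy above the minimum at the reactant end of the path at ωB97M-V/def2-TZVP//B3LYP-D3(BJ)/def2-SVP in the gas phase that comes to 17.7 kcal/mol. Beside it stands a barrier in electronic energy above the minimum at the reactant end of the path at B3LYP-D3(BJ)/def2-SVP in the gas phase that comes to 15.1 kcal/mol. The blind forecast of 22.0 kcal/mol for the barrier in electronic energy above the minimum at the reactant end of the path at B3LYP-D3(BJ)/def2-SVP in the gas phase was 6.9 kcal/mol too high.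

B: What do C9-C6 and C9-C5 look like on the far side of the saddle point?

A: 99% into the stretch of the path in which the bonds change, the electronic energy at B3LYP-D3(BJ)/def2-SVP in the gas phase stands at 2.0 kcal/mol below the minimum at the reactant end of the path; C9-C6 is 1.58 Å long (bond order 0.86), C9-C5 is 2.28 Å long (0.06). The point at 99% of that stretch is not the path's end: its energy stands 7.7 kcal/mol above the minimum at the product end of the path. The step has a reaction energy of -9.7 kcal/mol in electronic energy between the minima at the two ends of the path at B3LYP-D3(BJ)/def2-SVP in the gas phase.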